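Every bond stays in place across this step, and the start and the end of each molecule share one drawing. The first is `Cc1n[n:7]([CH3:2])[c:5](-[c:4]2[c:1]3c(c(-c4ccc5scnc5c4)c[s:10]3)c(N)n[cH:6]2)[cH:3]1`, molecule A, where C4 sits in a six-membered ring fused to a five-membered sulfur ring, and C5 sits in a five-membered ring with two adjacent nitrogens. The second is `c1ccc(-c2cc[c:18]3n2nc[cH:17][c:14]3-[c:16]2[c:13]([CH3:11])ccn[cH:15]2)cc1`, molecule B, where C16 sits in a six-membered ring with one nitrogen, and C14 sits in a six-membered ring with two adjacent nitrogens, itself fused to a five-membered ring. In each the step is a turn around the bond linking two aromatic rings, by way of the flat form. What is alike, then, is the single bond joining two rings; what differs is the ring at one end of it, five-membered in molecule A and six-membered in molecule B. The source of the structures and energies is a neural network potential named OrbMol v2.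

Take molecule A first, with the drawing beside you. Of the four atoms beside the axis of molecule A, C6 bears a hydrogen, C1 belongs to a fused ring, C3 bears a hydrogen and N7 bears a methyl group. In the flat form of molecule A C1 lines up with C3, and C6 with N7. The twist about C4-C5 of molecule A is about 50° in the first minimum, 0° in the transition state and about 55° in the second minimum. At the transition state the torsion C1-C4-C5-N7 of molecule A comes to 180°. C4-C5 of molecule A stays at 1.47 Å throughout, and the angle C6-C4-C5 of molecule A is 123° in the first minimum, 124° at the transition state and 123° in the second minimum. Now note the atoms at the edges: S10 is bonded to C1, H3 to C3, H6 to C6, and H2 to the methyl carbon on N7. On the edge where C1 of molecule A faces C3, the closest contact at the saddle point is S10···H3 at 2.42 Å, and where C6 of molecule A passes N7, the nearest approach is H6···H2 at 2.06 Å.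

Turn then to molecule B. Of the four atoms beside the axis of molecule B, C13 bears a methyl group, C15 bears a hydrogen, C18 belongs to a fused ring and C17 bears a hydrogen. At the saddle point C13 of molecule B faces C17 and C15 faces C18. The twist about C16-C14 of molecule B moves from about 60° through 1° in the transition structure to about 65°. Here H17 is the hydrogen on C17, and H11 is one of the methyl hydrogens on C13. On the edge where C13 of molecule B faces C17, the closest contact at the saddle point is H11···H17 at 1.94 Å.

Barriers start from the first minimum, in gas-phase electronic energy. The energies give a climb of 5.3 kcal/mol to the saddle point for molecule A and a 12.0 kcal/mol barrier for molecule B. A single starting conformer stands behind each barrier. The end of molecule A lies at 0.0 kcal/mol against the start, which counts as level. The potential was trained to match ωB97M-V in def2-TZVPD. The end minus the start of molecule B comes to 0.1 kcal/mol, and the two count as level. Each molecule has one located transition state here, and more may exist. Now set the two climbs side by side. Molecule A passes over a barrier 6.7 kcal/mol lower than that of molecule B. Further out, molecule A carries an amino group on its six-membered ring, and molecule B carries a phenyl group on its five-membered ring. These are different molecules, so a gap in barrier need not come from the axis alone.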